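`Cl/[CH:9]=[CH:3]/[CH:6]=[CH2:4].C1CC1[CH:5]=[O:7]>>Cl[C@@H:9]1[CH:3]=[CH:6][CH2:4][O:7][C@H:5]1C1CC1`

As drawn, a chlorine-bearing butadiene and an aldehyde that carries a cyclopropyl ring close to a six-membered ring holding one oxygen. Two bonds form, C9-C5 and C4-O7. Of the double bonds, C9-C3, C6-C4 and C5-O7 each drop to a single bond, while C3-C6 rises to a double bond.

In naming the two molecules, partner A is `[CH2:4]=[CH:6]/[CH:3]=[CH:9]/Cl`, which bears C3, C4, C6 and C9, and partner B is `[O:7]=[CH:5]C1CC1`, which bears C5 and O7. In the optimised path at the reactant end of the path the two partners lie side by side in one complex.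

In e, and in the order reactant end of the path, transition state, product end, the labelled atoms bear these IAO charges, at B3LYP-D3(BJ)/def2-SVP: C9 -0.14, -0.17, -0.09; C3 -0.15, -0.10, -0.15; C6 -0.13, -0.18, -0.15; C4 -0.28, -0.11, -0.04; C5 0.27, 0.16, 0.10; O7 -0.42, -0.44, -0.39.

C5 is the carbonyl carbon of the aldehyde, bonded to O7 and to the cyclopropyl ring; the largest shift toward negative charge among the labelled atoms on the way to the transition state is C5's: 0.11 e.

C4 is the methylene end of the butadiene chain, the carbon that meets O7; the largest shift toward positive charge among the labelled atoms on the way to the transition state is C4's: 0.17 e.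

Bond by bond, the Wiberg order (IAO basis, at B3LYP-D3(BJ)/def2-SVP) at the reactant end of the path, the transition state, the product end: C9-C5 0.00, 0.43, 0.97; C4-O7 0.01, 0.41, 0.97; C3-C6 1.10, 1.44, 1.90; C9-C3 1.83, 1.39, 1.03; C6-C4 1.90, 1.42, 1.02; C5-O7 1.85, 1.41, 0.95.

The reacting atoms make a ring of six atoms at the exo transition state, and none of the bonds that form or break is clearly ahead at the transition state: each has gone through 41% to 44% of its change in bond order.

Both molecules have to bend out of their own shapes on the way to that ring of carbon and oxygen atoms: to reach its shape at the transition state partner A needs 27.9 kcal/mol of electronic energy and partner B 12.7 kcal/mol at B3LYP-D3(BJ)/def2-SVP in the gas phase: the larger part of the distortion is partner A's. Between the carbon chain and the carbonyl group the calculation finds an electronic interaction energy of -18.0 kcal/mol between the two distorted partners at the transition state at B3LYP-D3(BJ)/def2-SVP in the gas phase.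

The Wiberg orders of an atom's own changing bonds, summed at the reactant end of the path, then at the transition state, then at the product end: C5 (C9-C5 and C5-O7): 1.85, 1.84, 1.92, with less than 0.10 between the three; C4 (C4-O7 and C6-C4): 1.91, 1.83, 1.99, with a value at the transition state that is neither its lowest nor its highest by as much as 0.10.

For the closing of C9-C5 and C4-O7 in the same step, the computed path has a 28.2 kcal/mol barrier in electronic energy above the separated molecules at ωB97M-V/def2-TZVP//B3LYP-D3(BJ)/def2-SVP in the gas phase.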